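`C[Si:7](C)(C)[N:1]1C[C@H](C2CC2)[C:9]1=[O:3]`

How does the silyl group get from nitrogen to oxygen here, and how high is the climb on the way?

Start with what is drawn. Si7 carries three methyl groups and sits on N1, the ring nitrogen. C9, the neighbour of N1, carries O3 as a carbonyl oxygen, and its other ring neighbour bears the cyclopropyl group. The reactant holds a four-membered ring. Written out, the step is `C[Si:7](C)(C)[N:1]1C[C@H](C2CC2)[C:9]1=[O:3]>>C[Si:7](C)(C)[O:3][C:9]1=[N:1]C[C@@H]1C1CC1`. On the drawn structures Si7-O3 forms and Si7-N1 breaks, while N1-C9 rises to a double bond and C9-O3 drops to a single bond.

The step drawn here, read from left to right, is a 1,3-shift of a silyl group from nitrogen to oxygen.

From the structures one would expect a single stage over one cyclic transition state, with silicon five-coordinate at the top. The forecaster reasoned that silicon would tolerate that expansion, so the bond to oxygen should change earlier along the path than the bond to nitrogen. The forecaster judged that the climb would come from closing a small ring through silicon and from partly losing amide conjugation. The transition state should sit roughly midway along the path.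

Now let us walk along the path from the reactant end. Barriers are counted from the minimum at the reactant end of the path; unless something else is named they are given in electronic energy, in the gas phase, at B3LYP-D3(BJ)/def2-SVP. By bond order is meant the Wiberg bond order in the IAO basis.

Watch Si7 and its two neighbours, O3 and N1: 1% into the stretch of the path in which the bonds change, the electronic energy at B3LYP-D3(BJ)/def2-SVP in the gas phase stands at 15.0 kcal/mol above the minimum at the reactant end of the path; Si7-O3 is 2.74 Å long (bond order 0.04), Si7-N1 is 1.84 Å long (0.74).

Where does the transition state lie? The transition state comes at 51% of the stretch of the path in which the bonds change. The blind forecast that the transition state would be central holds: judged by how far the bond changes have come, the transition state is central.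

How high does the saddle point stand? The calculation gives a barrier of 38.6 kcal/mol in electronic energy above the minimum at the reactant end of the path at B3LYP-D3(BJ)/def2-SVP in the gas phase. Beside it stands a barrier of 34.7 kcal/mol in electronic energy above the minimum at the reactant end of the path at ωB97M-V/def2-TZVP//B3LYP-D3(BJ)/def2-SVP in the gas phase. On the height, the blind forecast of 27.0 kcal/mol for the barrier in electronic energy above the minimum at the reactant end of the path at B3LYP-D3(BJ)/def2-SVP in the gas phase was 11.6 kcal/mol too low.

Do the two bonds at silicon change together or one after the other? The blind forecast that Si7-O3 would change before Si7-N1 along the path does not hold: along the path Si7-O3 and Si7-N1 change together. Si7-O3 reaches half of its change at 48% of the stretch of the path in which the bonds change, and Si7-N1 reaches half of its change at 52% of that stretch.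

And the shape of the whole path? The blind forecast that the path would run in one stage holds: the path has a single stage.

The next stop again concerns Si7, O3 and N1: 76% into the stretch of the path in which the bonds change, the electronic energy at B3LYP-D3(BJ)/def2-SVP in the gas phase stands at 31.9 kcal/mol above the minimum at the reactant end of the path; Si7-O3 is 1.86 Å long (bond order 0.57), Si7-N1 is 2.44 Å long (0.17).

The point at 76% of that stretch is not the path's end: its energy stands 19.3 kcal/mol above the minimum at the product end of the path. The step has a reaction energy in electronic energy between the minima at the two ends of the path at B3LYP-D3(BJ)/def2-SVP in the gas phase that comes to 12.6 kcal/mol.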